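`Clc1cccc(CC[S@@H+:3][SiH2-:9])c1>>Clc1cccc(CC[S:3][SiH3:9])c1`

`C1CCC(CC[S@@H+:3][SiH2-:9])C1>>C1CCC(CC[S:3][SiH3:9])C1`

One class holds both reactions shown: taken from left to right as drawn, either one is a shift of a hydrogen from sulfur to silicon in the Lewis adduct of a silylene with a single thiol molecule, the second half of the insertion into the S-H bond, computed in the gas phase.

In both the 3-chlorophenyl member and the cyclopentyl member, the reacting atoms are a sulfur atom, S3, a silicon atom, Si9, and a hydrogen atom, H3, and a two-carbon chain links S3 to the group that varies. On the left-hand side of each reaction stands the adduct: S3 carries H3 and a formal positive charge, while Si9 carries two hydrogens and a formal negative charge. On the right-hand side stands an uncharged molecule in which S3 carries no hydrogen and Si9 carries three, the former H3 among them. The right-hand side has the Si9-H3 bond, which is absent on the left-hand side, and the S3-H3 bond is gone. Both formal charges are gone as well. The one changed group stands at the far end of the chain. In the 3-chlorophenyl member it is a benzene ring bearing a chlorine atom, and in the cyclopentyl member it is a saturated ring of five carbons. On both sides of each reaction, two methylene carbons separate this group from S3, and Si9 stands one atom beyond S3.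

A reaction energy is, for both members, the difference between the reactant and the product, each at its lowest located minimum, left-hand side subtracted from right-hand side; the level B3LYP-D3(BJ)/def2-SVP and electronic energy are common to the four reaction energies; which member has the lower, that is the more negative, reaction energy is said only for differences above 1.0 kcal/mol; structures are not part of the comparison: reactants and products are the gas-phase ones in both media.

In the gas phase the reaction energy of the 3-chlorophenyl member is -44.3 kcal/mol and that of the cyclopentyl member -43.4 kcal/mol: a difference of 0.9 kcal/mol, too close to call.

The 3-chlorophenyl member has a reaction energy of -39.8 kcal/mol in a conductor-like polarizable continuum model of acetonitrile, the cyclopentyl member one of -38.2 kcal/mol; the 3-chlorophenyl member's reaction energy is the lower of the two, by 1.6 kcal/mol.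

Run the cyclopentyl member's reaction forwards and the 3-chlorophenyl member's backwards, on paper: the energy of that exchange is the cyclopentyl member's reaction energy less the 3-chlorophenyl member's.

Between the gas phase and the conductor-like model of acetonitrile the shifts in reaction energy are +4.5 kcal/mol for the 3-chlorophenyl member, +5.2 kcal/mol for the cyclopentyl member; with its sign, the difference is +0.9 kcal/mol before and +1.6 kcal/mol after the change, 0.7 kcal/mol apart.

In this class, where 123 pairs of 117 reactions are counted, a pair's difference changes by a median of 0.5 kcal/mol, against 4.3 kcal/mol for a reaction energy alone, both as sizes; in eight pairs out of ten the change is 0.9 kcal/mol or less; 60 pairs can be ranked in the gas phase, and in the conductor-like model of acetonitrile the ranking is unchanged in 38, reversed in none and lost, as too close, in 22; this pair is one of the pairs counted for the class.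

If a further pair from the class is to be judged, the difference in the gas phase is kept as the estimate in the conductor-like model of acetonitrile, with 0.9 kcal/mol either way covering eight cases out of ten; in 38 of the 60 ranked pairs the lower member stays the same; single reaction energies are shifted at least twice as much, 4.3 kcal/mol against 0.5 kcal/mol in the median; the counts compare one setting with the other and give no verdict on the continuum model.

Held against that rule, this pair's difference changes by 0.7 kcal/mol, within the rule's 0.9 kcal/mol; and a ranking is possible in the conductor-like model of acetonitrile (the 3-chlorophenyl member lower) but not in the gas phase.

How often such an estimate holds was counted on some computed cases of the class; for further cases it may hold less often.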